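Which bonds change in the rearrangement `COC/[CH:4]=[CH:3]/[CH2:9][SiH:5](C)C>>COC[C@H:4]([CH:3]=[CH2:9])[SiH:5](C)C`, and how high is its barrier?

Si5-C4 forms and Si5-C9 breaks; C9-C3 rises to a double bond and C3-C4 drops to a single bond. That is the whole bond change: one bond forms, one breaks, and two change their order.

Take the reactant as drawn. The chain runs from the methoxymethyl group through C4 and C3 to C9. C4 and C3 carry the double bond, drawn trans, and each bears one hydrogen. C9 is a methylene carbon bonded to C3 and to Si5. Si5 bears one hydrogen and two methyl groups, and all three stay on it in the product.

Now the product as drawn. The same silicon stands on C4, which carries four different groups: a hydrogen, the methoxymethyl group, Si5 and C3. C4 is drawn as a stereocentre of one defined configuration. C3 and C9 now make up a vinyl group, with C9 as its methylene end.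

The methoxymethyl group stands on C4 in both structures, with its methylene carbon bonded directly to C4. C3 stands in the middle of the chain in both structures, bonded to C4 and to C9, so neither of those two links breaks. The ether oxygen, the silicon-hydrogen bond and the carbon-hydrogen bonds all stay as drawn. Si5-C4 forms at the carbon that bears the methoxymethyl group, and Si5-C9 breaks at the methylene end. Read as a whole, Si5 changes its carbon partner from one end of the three-carbon chain to the other, and the double bond changes place from the C4 end to the C9 end. Reactant and product are isomers. What remains is the height of the barrier to this exchange.

Energies are electronic, at B3LYP-D3(BJ)/def2-SVP; the barrier is counted from the minimum at the reactant end of the path; each number in a solvent rests on single points at the gas-phase geometries and is set against the gas phase; 0.5 kcal/mol or less counts as about the same. The calculation gives a barrier of 50.7 kcal/mol in the gas phase for this exchange of carbon partners at Si5. The conductor-like model lowers the barrier by 0.9 kcal/mol in acetonitrile and lowers it by 0.5 kcal/mol in toluene: the second counts as about the same as in the gas phase. SMD lowers the barrier by 0.8 kcal/mol in acetonitrile and lowers it by 0.1 kcal/mol in toluene: the second counts as about the same as in the gas phase. The conductor-like model and SMD lie within 0.5 kcal/mol of each other in the barrier, for each solvent. Charges are IAO charges. The labelled atoms are Si5 and the chain carbons C4, C3 and C9: Si5-C4 forms and Si5-C9 breaks, C9-C3 rises to a double bond and C3-C4 drops to a single bond. The labelled atoms bear 0.19 e more charge, whatever its sign, at the transition state than at the reactant end of the path. In every 100 steps computed alike whose labelled atoms bear over 0.10 e more charge, signs aside, at the transition state, acetonitrile in the conductor-like model lowers the barrier in 62, raises it in 17 and leaves it about the same in 21: this step belongs to the 62 with the lower barrier; in SMD acetonitrile lowers this step's barrier.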